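The reaction `C[SiH2:3][CH2:2]/[CH:6]=[CH:5]/c1ccc(Cl)cc1>>C[SiH2:3][C@@H:5](c1ccc(Cl)cc1)[CH:6]=[CH2:2]` has one bond to make, Si3-C5, and one to break, Si3-C2: the silicon atom leaves C2 at one end of a three-carbon chain and attaches to C5 at the other end. In the reactant, Si3 carries one methyl group and two hydrogens and is joined to the methylene carbon C2. C2 is bonded to C6, and C6 is joined by a double bond to C5. C6 and C5 each carry one hydrogen, and C5 also carries a para-chlorophenyl ring. C2 and this ring stand trans to each other on the double bond as drawn. As silicon moves to its new carbon, C6-C5 drops to a single bond and C2-C6 rises to a double bond. What is new in the product lies at the two ends of the chain. C5 is a stereocentre as drawn, bearing Si3, a hydrogen, the para-chlorophenyl ring and C6, and C2 is the terminal methylene carbon of a vinyl group. This reaction's class has a card (a summary in numbers, counted over reactions of one class), which rests on 51 reactions of our own computing; each is, as drawn, a 1,3-silyl shift of an allylsilane; all of them start from an allylsilane with an (E) group at position 3 and one methyl group and two hydrogens on silicon. Measured from the minimum at the reactant end of the path, every barrier here is an electronic energy at ωB97M-V/def2-TZVP//B3LYP-D3(BJ)/def2-SVP in the gas phase. The card's barriers have a median of 47.5 kcal/mol; eight of ten lie between 43.3 kcal/mol and 50.6 kcal/mol. As an estimate for a member left out, the median of the others has a mean absolute error of 2.5 kcal/mol; for 53% of the members it lies within two kcal/mol. The other members' median gives this reaction 47.5 kcal/mol. The barrier that the calculation finds for this reaction is 46.2 kcal/mol. That lies inside the span of the card's middle eight tenths. Estimate and calculation lie 1.3 kcal/mol apart, the estimate too high; on the mean the card errs by 2.5 kcal/mol, so this miss is the smaller. At the saddle point, Si3-C5: between 2.32 Å and 2.39 Å in eight of ten of the card's reactions, 2.36 Å by the card's estimate, 2.36 Å in the calculation; Si3-C2: between 2.34 Å and 2.46 Å in eight of ten of the card's reactions, 2.41 Å by the card's estimate, 2.44 Å in the calculation.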